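How far along its path does the saddle point of this step lie, and does the step go with the others of its class?

Let us start with the drawing and take the reacting atoms one at a time: `CC(=O)[CH:5]=[N+:8]=[N-:4].FC(F)(F)[C:9]#[CH:1]>>CC(=O)[C@@H:5]1[N:8]=[N:4][C:9](C(F)(F)F)=[CH:1]1`. On the left stands a diazo compound. Its carbon C5 carries one hydrogen and an acetyl group, and the carbonyl carbon of that group is bonded directly to C5. C5 is joined by a double bond to N8, which bears the formal positive charge, and N8 is joined by a double bond to the end nitrogen N4, which bears the formal negative charge. Its partner is an alkyne, with a triple bond between C9 and C1. C9 carries a trifluoromethyl group, and C1 carries one hydrogen.

As drawn, from left to right, this step is a 1,3-dipolar cycloaddition of a diazo compound to an alkyne.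

Now read the two sides against each other, atom by atom. C5 meets C1, and the new bond C5-C1 forms. N4 meets C9, and the new bond N4-C9 forms. The carbon with the acetyl group thus attaches to the alkyne carbon with the hydrogen, and the end nitrogen attaches to the alkyne carbon with the trifluoromethyl group. Those are the two bonds that form, and no bond breaks as drawn. C5-N8 drops to a single bond. C1-C9 drops to a double bond. N8-N4 is drawn as a double bond on both sides, and the formal charges on N8 and N4 are gone from the product as drawn.

Walk around the product and you pass C5, N8, N4, C9 and C1, a ring of five atoms. C5 now has four different neighbours: its hydrogen, the acetyl group, N8 and C1. The acetyl group stays on C5, next to N8 and C1 in the ring. The trifluoromethyl group stays on C9, next to N4 and C1 in the ring. C1 keeps its hydrogen and lies between C5 and C9. At the saddle point the reacting atoms form a ring of five atoms.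

Counted from the complex of the two partners, the energies are electronic, at B3LYP-D3(BJ)/def2-SVP in the gas phase; how far a bond has come is measured by the share made of its change in Wiberg bond order from end to end of the path. This step's barrier is 17.9 kcal/mol and its reaction energy -43.0 kcal/mol. The saddle point has C5-C1 at 2.19 Å (bond order 0.33) and N4-C9 at 2.29 Å (bond order 0.25). At the saddle point the two forming bonds have come 27% of their way on the mean; its class, 233 steps computed alike, has a median of 27%, with eight of ten from 23% to 30%: this step lies inside that span. Up to a reaction energy of -44.0 kcal/mol, their median, these steps make up the more downhill half, with saddle points at a median of 25%; the other half at 28%: in this class the bonds have come less far at the saddle points of the more downhill steps; this step is of the less downhill half. Three classes, computed alike and ordered by their median reaction energies, each with that median and, behind it, the median of how far the bonds have come at its saddle points: this step's own class, 233 steps: -44.0 kcal/mol, 27%; 142 steps of the kind a loss of carbon dioxide from a beta-lactone ([2+2] cycloreversion to an alkene): -14.7 kcal/mol, 59%; 632 steps of the kind an electrocyclic ring opening of a cyclobutenone to a vinylketene: -1.5 kcal/mol, 59%. Within 4 points of the median of this step's class: there lie eight of ten or more of its steps, and so much a next step of the class has to allow for; less far the more downhill that next step is.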